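The step starts from `CC[C@H:6]1[CH:8]=[CH:3][CH2:9]O1`. C6 carries the ethyl group and H6 and is bonded to the ring oxygen. C9 is bonded to the same oxygen and carries H9 and a second hydrogen. C3 and C8 are joined by the double bond of the ring, with C8 attached to C6 and C3 attached to C9. The products are `CC[c:6]1[cH:8][cH:3][cH:9]o1` and `[H][H]`. The two hydrogens that leave are H6 and H9, one from each carbon attached to the oxygen. Comparing the two sides, H6-C6 breaks, C9-H9 breaks and H6-H9 forms. C6-C8 rises to a double bond, C3-C9 rises to a double bond, and C8-C3 drops to a single bond. As drawn, from left to right, this step is a loss of dihydrogen from a five-membered ring (a 1,4-elimination across the ring).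

The saddle point of this step and the minima on both sides were optimised at B3LYP-D3(BJ)/def2-SVP. Every other level discussed here is a single point on those structures. How high is the barrier at each level? How far apart do the levels place it? And where does the reaction energy stand? Throughout this discussion, barriers are counted from the reactant at its lowest located minimum; unless something else is named they are given in electronic energy, in the gas phase, at B3LYP-D3(BJ)/def2-SVP.

The first level to take keeps the density functional of the geometry's own level and changes its basis set. In electronic energy in the gas phase, the change from B3LYP-D3(BJ)/def2-SVP to B3LYP-D3(BJ)/6-31G(d)//B3LYP-D3(BJ)/def2-SVP raises the barrier, counted from the reactant at its lowest located minimum, by 3.2 kcal/mol. The next two levels share one basis set and differ in functional. In electronic energy in the gas phase, the change from B3LYP-D3(BJ)/def2-SVP to ωB97M-V/def2-TZVP//B3LYP-D3(BJ)/def2-SVP raises the barrier, counted from the reactant at its lowest located minimum, by 2.9 kcal/mol. With the other level of that pair, in electronic energy in the gas phase, the change from B3LYP-D3(BJ)/def2-SVP to ωB97X-D/def2-TZVP//B3LYP-D3(BJ)/def2-SVP raises the barrier, counted from the reactant at its lowest located minimum, by 4.1 kcal/mol.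

Now the barriers themselves, in the same sequence. The calculation places the saddle point at a barrier of 50.1 kcal/mol in electronic energy above the reactant at its lowest located minimum at B3LYP-D3(BJ)/def2-SVP in the gas phase. The same structures then carry a barrier of 53.3 kcal/mol in electronic energy above the reactant at its lowest located minimum at B3LYP-D3(BJ)/6-31G(d)//B3LYP-D3(BJ)/def2-SVP in the gas phase. For the pair that shares one basis set, the first entry is a barrier of 53.0 kcal/mol in electronic energy above the reactant at its lowest located minimum at ωB97M-V/def2-TZVP//B3LYP-D3(BJ)/def2-SVP in the gas phase. Next comes a barrier of 54.2 kcal/mol in electronic energy above the reactant at its lowest located minimum at ωB97X-D/def2-TZVP//B3LYP-D3(BJ)/def2-SVP in the gas phase.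

The two sides of the step remain to be set against each other. Here the starting point is a reaction energy of 11.7 kcal/mol in electronic energy between the separate, relaxed molecules of the two sides at B3LYP-D3(BJ)/def2-SVP in the gas phase. Beside it stands a reaction energy of 12.9 kcal/mol in electronic energy between the separate, relaxed molecules of the two sides at B3LYP-D3(BJ)/6-31G(d)//B3LYP-D3(BJ)/def2-SVP in the gas phase. The remaining two levels yield a reaction energy of 13.1 kcal/mol in electronic energy between the separate, relaxed molecules of the two sides at ωB97M-V/def2-TZVP//B3LYP-D3(BJ)/def2-SVP in the gas phase and a reaction energy of 13.5 kcal/mol in electronic energy between the separate, relaxed molecules of the two sides at ωB97X-D/def2-TZVP//B3LYP-D3(BJ)/def2-SVP in the gas phase.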